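Here is the drawing the forecaster saw, and here is where its thinking began: `CO/[CH:1]=[CH:4]/[CH:5]=[O:6].CN(C)[CH:8]=[CH2:7]>>CO[C@@H:1]1[CH:4]=[CH:5][O:6][C@@H:8](N(C)C)[CH2:7]1`. The forecaster thought that the dimethylamino group on C8 would push electron density onto C7. It reasoned that the aldehyde would draw density out of the conjugated chain and that C1 would be the electrophilic end.

Now read the drawing for yourself. C1 carries the methoxy group, C8 carries the dimethylamino group, and O6 is the aldehyde oxygen. Two bonds form, C1-C7 and O6-C8, so a ring of six atoms closes. C1-C4 drops to a single bond, C4-C5 gains double-bond character, C5-O6 drops to a single bond, and so does C7-C8. The step drawn here, read from left to right, is a hetero-Diels-Alder reaction of a heterodiene with an alkene. Partner A is `CO/[CH:1]=[CH:4]/[CH:5]=[O:6]`, which bears C1, C4, C5 and O6, and partner B is `[CH2:7]=[CH:8]N(C)C`, which bears C7 and C8.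

What sequence comes out of that first thought? The forecaster expected C7 to attack C1 as the dominant interaction. It reasoned that O6 would then close onto C8. The forecaster argued that the nitrogen lone pair would stabilise C8 by that point. It judged that so polarised a pairing would make the transition state highly asynchronous. You would therefore look for a C1-C7 distance that is well on its way and an O6-C8 distance that is clearly longer.

And the energy? The forecaster reasoned that nitrogen would stabilise the developing positive charge. It mistakenly thought that the methoxy group, in fact a π donor, would help carry the negative charge on the other side, a job that falls to the developing enolate. It expected a low barrier from these two effects. The forecaster concluded that the transition state would lie early, with one bond partly made and the other hardly begun.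

Now you can turn to the calculation. What does the path look like? The path runs in one stage. Take the carbon-carbon bond next: the optimised transition state has C1-C7 at 1.94 Å at the transition state. The forecast of 2.10 Å for C1-C7 turned out 0.16 Å too long. The carbon-oxygen bond comes with O6-C8 at 2.42 Å. The forecast of 2.75 Å for O6-C8 turned out 0.33 Å too long. For scale, look at the finished ring, which has C1-C7 at 1.54 Å at the product end of the path and O6-C8 at 1.47 Å.

Distances are one measure, and bond orders are another. By bond order is meant the Wiberg bond order in the IAO basis, by charge the IAO charge. How far along are the two new bonds? You find C1-C7 with a bond order of 0.54 at the transition state and O6-C8 with a bond order of 0.14. Inside partner A, the same structure holds C4-C5 with a bond order of 1.41, C1-C4 with a bond order of 1.24 and C5-O6 with a bond order of 1.52. Partner B contributes C7-C8 with a bond order of 1.32. Expressed as progress, C1-C7 has made 55% of its change in bond order, and O6-C8 has made 16% of its change in bond order. On average the two forming bonds stand at 36% of their change in bond order. The blind forecast that the transition state would be early holds: the transition state is early.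

Where has the charge gone by this point? Partner B has given up 0.36 e of charge at the transition state, and partner A has taken up 0.36 e of charge at the transition state. Look at one atom of each partner. The calculation has O6 with a charge of -0.43 e at the reactant end of the path, and then O6 with a charge of -0.55 e at the transition state. On the other side it has C7 with a charge of -0.44 e at the reactant end of the path, and then C7 with a charge of -0.35 e at the transition state. Which pairing of frontier orbitals has the narrow gap? The gap from the HOMO of partner B to the LUMO of partner A at B3LYP-D3(BJ)/def2-SVP, 3.9 eV, is smaller than the gap from the HOMO of partner A to the LUMO of partner B at B3LYP-D3(BJ)/def2-SVP, 7.8 eV.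

What does all this cost? Here the level is B3LYP-D3(BJ)/def2-SVP in the gas phase, energies are told in electronic energy and a barrier is measured from the separated molecules, save where something else is named. The path computed for this step runs through the exo saddle point. Start with the balance of the whole step: you have a reaction energy that comes to -22.3 kcal/mol between the separate, relaxed molecules of the two sides, in electronic energy at B3LYP-D3(BJ)/def2-SVP in the gas phase. How high is the climb? One answer is a barrier that comes to 19.8 kcal/mol above the separated molecules, in electronic energy at B3LYP/6-31G(d)//B3LYP-D3(BJ)/def2-SVP in the gas phase. Next comes a barrier that comes to 14.7 kcal/mol above the separated molecules, in electronic energy at M06-2X/6-31G(d)//B3LYP-D3(BJ)/def2-SVP in the gas phase. A third answer is a barrier that comes to 14.0 kcal/mol above the separated molecules, in electronic energy at PBE0-D3(BJ)/def2-TZVP//B3LYP-D3(BJ)/def2-SVP in the gas phase. What does each partner pay on the way up? The electronic distortion energy of partner B at B3LYP-D3(BJ)/def2-SVP in the gas phase, 9.2 kcal/mol, is smaller than that of partner A, 21.1 kcal/mol. Now bring in what the partners win back from each other. The 21.1 kcal/mol of electronic energy to distort partner A, the 9.2 kcal/mol of electronic energy to distort partner B and the electronic interaction energy of -17.9 kcal/mol between them add up to the barrier of 12.4 kcal/mol in electronic energy above the separated molecules at B3LYP-D3(BJ)/def2-SVP in the gas phase. The blind forecast of 9.0 kcal/mol for the barrier in electronic energy above the separated molecules at B3LYP-D3(BJ)/def2-SVP in the gas phase turned out 3.4 kcal/mol too low.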